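`FC(F)(F)[C:8]#[N+:9][O-:1].CC/[CH:6]=[CH:2]/[N+](=O)[O-]>>CC[C@H:6]1[O:1][N:9]=[C:8](C(F)(F)F)[C@@H:2]1[N+](=O)[O-]`

`FC(F)(F)[C:8]#[N+:9][O-:1].O=[N+]([O-])/[CH:2]=[CH:6]/C1CC1>>O=[N+]([O-])[C@@H:2]1[C:8](C(F)(F)F)=[N:9][O:1][C@H:6]1C1CC1`

The pair shown is made of two reactions of a single class: each time, from left to right as drawn, a 1,3-dipolar cycloaddition of a nitrile oxide to an alkene.

The ethyl member and the cyclopropyl member start from the same nitrile oxide: a trifluoromethyl group on C8, C8 triple-bonded to N9, and N9 bonded to O1. The other molecule on the left-hand side of each member is an alkene, with its double bond between C2 and C6 and a nitro group on C2. The right-hand side of each member is a single molecule built around a ring of five atoms, running O1, N9, C8, C2, C6 and back to O1. The same two bonds are new on that side in both members: C8-C2 and O1-C6. C8-N9 is a triple bond on the left and a double bond on the right. C2-C6 drops to a single bond. N9 carries a formal plus charge and O1 a formal minus charge on the left; on the right those two charges are gone. No link between two atoms is lost outright.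

The one change from member to member is the group on C6. The ethyl member has an ethyl group there, joined through its methylene carbon. The cyclopropyl member has a cyclopropyl group, a three-membered ring joined through one of its carbons. On each side this group is directly on an atom whose bonds change: on the left C6 is one end of the double bond, and on the right C6 is a ring carbon holding the new bond to O1.

The four reaction energies are computed at B3LYP-D3(BJ)/def2-SVP for the gas phase; one definition serves both members: right-hand side less left-hand side, taken between the separate, relaxed molecules of the two sides; neither kind of energy has structures of its own: structures and harmonic frequencies are those of B3LYP-D3(BJ)/def2-SVP; lower means further towards the negative; at 1.0 kcal/mol or less apart, two reaction energies are too close to call; in the zero-point-corrected energy each molecule's electronic energy is raised by the zero-point energy of its harmonic vibrations.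

In electronic energy the reaction energy of the ethyl member is -46.2 kcal/mol and that of the cyclopropyl member -43.9 kcal/mol: the ethyl member is lower in reaction energy by 2.3 kcal/mol.

In the zero-point-corrected energy, -42.5 kcal/mol is computed as the reaction energy of the ethyl member, -40.4 kcal/mol as that of the cyclopropyl member: the ethyl member is lower in reaction energy by 2.1 kcal/mol.

Run the cyclopropyl member's reaction forwards and the ethyl member's backwards, on paper: the energy of that exchange is the cyclopropyl member's reaction energy less the ethyl member's.

From electronic energy to the zero-point-corrected energy, +3.7 kcal/mol is the shift of the ethyl member's reaction energy and +3.5 kcal/mol that of the cyclopropyl member's; that takes the difference from +2.3 kcal/mol to +2.1 kcal/mol: a change of 0.2 kcal/mol.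

In this class, where 935 pairs of 1,017 reactions are counted, the median sizes are 3.8 kcal/mol for the shift of a reaction energy and 0.2 kcal/mol for the change of a difference; in eight pairs out of ten the change stays at 0.6 kcal/mol or less; a lower member can be named in electronic energy in 676 pairs: in the zero-point-corrected energy the same member is lower in 644, the other in none, and the call is too close in 32; this pair is one of the pairs counted for the class.

If a further pair from the class is to be judged, carry the difference in electronic energy over unchanged; eight times out of ten the difference in the zero-point-corrected energy lies within 0.6 kcal/mol of that; the ranking is kept in 644 of 676 ranked pairs; for a single reaction energy the median shift is 3.8 kcal/mol: at least twice a difference's 0.2 kcal/mol; the counts compare one setting with the other and give no verdict on the harmonic treatment.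

For this pair the rule is off by 0.2 kcal/mol, a miss within the 0.6 kcal/mol that covers eight pairs in ten; the ranking is the same both times: the ethyl member lies lower in electronic energy and in the zero-point-corrected energy.

How often such an estimate holds was counted on some computed cases of the class; for further cases it may hold less often.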